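Which bonds change in this step, and what does it tell me about a further step of the same class?

Look at the groups around the reacting atoms in the drawing: `c1coc([C:10]2=[CH:3][C@@H:4]3[CH:8]=[CH:1][C@H:11]2[CH2:6][CH2:7]3)n1>>c1coc(-[c:10]2[cH:11][cH:1][cH:8][cH:4][cH:3]2)n1.[CH2:6]=[CH2:7]`. The step drawn here, read from left to right, is a retro-Diels-Alder loss of an alkene from a bicyclooctadiene to an arene.

The reacting atoms are C11, C6, C4 and C7. C11 and C4 are the two bridgeheads of the bicycle, each carrying one hydrogen. C11 is bonded to C10, and C10 carries the oxazole ring, joined through the ring carbon between oxygen and nitrogen. C4 is bonded to C3 and C8. C6 and C7 are the two methylene carbons of the saturated bridge, bonded to each other. The other two bridges hold the double bonds C3-C10 and C1-C8.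

On the right stand two molecules. One is ethene, made of C6 and C7. The other is the oxazole carrying a six-membered carbon ring, the arene. Two bonds break: C11-C6 and C4-C7. No bond joins two atoms that were unbonded on the left. C7-C6 rises to a double bond. C11-C1, C11-C10, C8-C4 and C4-C3 gain double-bond character in the arene. C1-C8 and C3-C10, drawn double on the left, are ring bonds of the arene on the right.

The two levels differ in how the energy is computed, not in the structures: the geometries are those of B3LYP-D3(BJ)/def2-SVP; the energies are electronic, in the gas phase; each reaction energy is taken between the separate, relaxed molecules of the two sides. This step's reaction energy is -1.3 kcal/mol at B3LYP-D3(BJ)/def2-SVP and 2.3 kcal/mol at ωB97M-V/def2-TZVP; the shift is +3.6 kcal/mol; so the reaction energy changes sign with the level. Among the 174 steps counted for this class, the median shift is +3.6 kcal/mol, with eight of ten between +2.5 kcal/mol and +5.3 kcal/mol; this step, one of those counted, lies inside that span. On a further step of the class, the estimate of the reaction energy at ωB97M-V/def2-TZVP is the value at B3LYP-D3(BJ)/def2-SVP plus 3.6 kcal/mol; 1.7 kcal/mol is the margin (how far that span reaches from its median); that margin is on the change of level alone. On this step -1.3 kcal/mol plus 3.6 kcal/mol gives 2.3 kcal/mol, which is the value computed at ωB97M-V/def2-TZVP to the tenth; taken over unchanged, the value at B3LYP-D3(BJ)/def2-SVP would lie 3.6 kcal/mol from the one at ωB97M-V/def2-TZVP.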